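`C1COC([C@H:5]([O:4][CH:7]=[CH2:2])[CH:8]=[CH2:9])O1`

C2-C9 forms and O4-C5 breaks: that is the whole change to the skeleton in this step, written with labels as `C1COC([C@H:5]([O:4][CH:7]=[CH2:2])[CH:8]=[CH2:9])O1>>C1COC(/[CH:5]=[CH:8]/[CH2:9][CH2:2][CH:7]=[O:4])O1`. In the same step C7-O4 rises to a double bond and C5-C8 rises to a double bond, while C2-C7 drops to a single bond and C8-C9 drops to a single bond.

The reactant is `C=CO[C@H](C=C)C1OCCO1`, with labels `C1COC([C@H:5]([O:4][CH:7]=[CH2:2])[CH:8]=[CH2:9])O1`. Reading it from one end: C2 is a methylene end, doubly bonded to C7. C7 carries one hydrogen and is bonded to O4, the ether oxygen, which links C7 to C5. C5 is a stereocentre with four different substituents: O4, one hydrogen, the vinyl group made of C8 and C9, and a dioxolane ring. C8 carries one hydrogen, and C9 is the second methylene end. The six atoms C2, C7, O4, C5, C8 and C9 make up the ring of the transition state, here a boat.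

The dioxolane is a ring of five atoms: two oxygens, two methylene carbons and one carbon between the two oxygens. That acetal carbon carries one hydrogen and is the point of attachment to C5. None of the bonds of this ring changes in the step.

The product is `O=CCC/C=C/C1OCCO1`, with labels `C1COC(/[CH:5]=[CH:8]/[CH2:9][CH2:2][CH:7]=[O:4])O1`. O4 ends up as the carbonyl oxygen of an aldehyde, with C7 as the aldehyde carbon, still carrying its hydrogen. C2 and C9 are now two neighbouring methylene groups in the chain that links C7 to C8. C8 and C5 each carry one hydrogen, and the double bond between them is drawn (E). The dioxolane ring stays on C5, at the opposite end of the chain from the aldehyde, and C5 is a stereocentre no longer.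

For this reaction's class there is a card, counted over 42 reactions that we computed ourselves; as drawn, each is a Claisen-type [3,3]-sigmatropic rearrangement of an allyl vinyl or allyl aryl ether, sulfide or amine, and each has a path that joins its two ends; all of them are computed here along the path that passes through a boat-shaped saddle point and forms the new stereogenic double bond in the (E) form, and start from a 4-substituted allyl vinyl ether. Energies are electronic energies at ωB97M-V/def2-TZVP//B3LYP-D3(BJ)/def2-SVP in the gas phase; a barrier counts from the minimum at the reactant end of the path. On the card the middle eight tenths of the barriers run from 32.3 kcal/mol to 36.5 kcal/mol, around a median of 34.6 kcal/mol. How far such an estimate carries, the members show: left out in turn and given the median of the others, they are missed by 1.3 kcal/mol on the mean; for 76% of them the estimate lies within two kcal/mol. Left out in its turn, this reaction is given 34.6 kcal/mol. Computed for this reaction itself, the barrier is 36.5 kcal/mol. This barrier lies at the upper edge of the span in which eight of ten of the card's barriers lie. The estimate missed by 1.9 kcal/mol, too low; that is larger than the card's mean error of 1.3 kcal/mol. At the saddle point, C2-C9: between 2.45 Å and 2.62 Å in eight of ten of the card's reactions, 2.56 Å by the card's estimate, 2.45 Å in the calculation; O4-C5: between 2.00 Å and 2.08 Å in eight of ten of the card's reactions, 2.02 Å by the card's estimate, 2.01 Å in the calculation. By how far its bonds have changed, this is a central transition state.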